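`CC[C:1](=O)[O:5]/[CH:9]=[N:6]/C>>CC[C:1](=O)[N:6](C)[CH:9]=[O:5]`

`C/[N:6]=[CH:9]/[O:5][CH:1]=O>>C[N:6]([CH:9]=[O:5])[CH:1]=O`

The two reactions drawn here belong to one class: read from left to right, each is a Mumm rearrangement.

The single change between the two reactions is the group on C1: the ethyl member carries an ethyl group on this carbon, and the hydrogen member carries a hydrogen atom. Each reactant has an acyl group, with C1 as its carbonyl carbon, bonded through O5 to C9. C9 bears one hydrogen atom and is joined by a double bond to N6, and N6 carries a methyl group. In both members the N6-C1 bond forms and the O5-C1 bond breaks, while C9-N6 drops to a single bond and C9-O5 rises to a double bond. The changed group therefore sits directly on a reacting atom. Each product is an imide in which N6 bears the methyl group, the formyl group made of C9 and O5, and the acyl group of C1: propanoyl in the ethyl member, formyl in the hydrogen member.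

One set of geometries, from B3LYP-D3(BJ)/def2-SVP, serves both levels; no lower barrier is named where the two lie within 1.0 kcal/mol; electronic energy and the gas phase hold for every barrier here; either member's barrier starts from the reactant at its lowest located minimum.

The ethyl member comes to a barrier of 19.8 kcal/mol at B3LYP-D3(BJ)/def2-SVP, the hydrogen member to one of 22.8 kcal/mol; between the two lies a gap of 3.0 kcal/mol, the ethyl member being the lower.

At ωB97M-V/def2-TZVP the calculation gives 21.7 kcal/mol for the ethyl member and 23.8 kcal/mol for the hydrogen member; between the two lies a gap of 2.1 kcal/mol, the ethyl member being the lower.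

The ethyl member's barrier moves by +1.9 kcal/mol from B3LYP-D3(BJ)/def2-SVP to ωB97M-V/def2-TZVP, the hydrogen member's by +1.0 kcal/mol; taken as the hydrogen member's barrier less the ethyl member's, the gap is +3.0 kcal/mol at B3LYP-D3(BJ)/def2-SVP and +2.1 kcal/mol at ωB97M-V/def2-TZVP, a move of 0.9 kcal/mol.

Over 136 counted pairs, made of 109 reactions of this class, by size, the median move is 1.9 kcal/mol for a barrier and 0.5 kcal/mol for a gap, and eight gaps of ten move by 0.9 kcal/mol or less; of the 70 pairs whose gap is called at B3LYP-D3(BJ)/def2-SVP, the order is kept at ωB97M-V/def2-TZVP by 63, turned round by none and too close to call for 7; the count holds this pair too.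

As for a further pair of this class, the gap at B3LYP-D3(BJ)/def2-SVP stands for the gap at ωB97M-V/def2-TZVP, give or take 0.9 kcal/mol in eight cases of ten; a single barrier is another matter: its median move, 1.9 kcal/mol, is at least twice the gap's, 0.5 kcal/mol; the 0.9 kcal/mol comes from the spread of the gaps' moves and holds nothing of the error of either level.

For this pair the gap's move is 0.9 kcal/mol: within the 0.9 kcal/mol of eight in ten; the ethyl member has the lower barrier at B3LYP-D3(BJ)/def2-SVP and at ωB97M-V/def2-TZVP alike: the order holds.

How often such an estimate holds was counted on some computed cases of the class; for further cases it may hold less often.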